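Which way round does the alkyne add to the other molecule here, and how high is the barrier each way? Let us start with the drawings and leave the energies for later.

One molecule is `COc1cccc(/[CH:8]=[S+:7]/[O-:6])c1`. C8 carries one hydrogen and a phenyl ring with a methoxy group, and it is double-bonded to S7. S7 holds a formal positive charge, and O6, bonded to S7, holds a formal negative charge. The other molecule is `C[C:3]#[C:5]Br`. Its triple bond joins C3, which carries a methyl group, to C5, which carries bromine.

Look at what that offers. The chain C8, S7, O6 has two ends, C8 and O6, and the alkyne has two ends of its own, C3 and C5. Each end of the chain must bond to one alkyne carbon, and there are two ways to pair them.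

One way is `COc1cccc(/[CH:8]=[S+:7]/[O-:6])c1.C[C:3]#[C:5]Br>>COc1cccc([C@@H:8]2[S:7][O:6][C:3](C)=[C:5]2Br)c1`. Here C8-C5 forms and O6-C3 forms. The product is a ring of five atoms with bromine on the carbon bonded to C8 and methyl on the carbon bonded to O6. We call this the bromo-bearing carbon at carbon path. The other way is `COc1cccc(/[CH:8]=[S+:7]/[O-:6])c1.C[C:3]#[C:5]Br>>COc1cccc([C@H:8]2[S:7][O:6][C:5](Br)=[C:3]2C)c1`. Here C8-C3 forms and O6-C5 forms. This product is again a ring of five atoms, but bromine and the ring oxygen now share one carbon, and methyl stands on the carbon bonded to C8. We call this the bromo-bearing carbon at oxygen path. On both paths C8-S7 drops to a single bond and C3-C5 drops to a double bond.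

What would one expect from these drawings alone? The forecaster reasoned that C8 would be the nucleophilic end of the chain and O6 the harder, electrophilic end, which is probably mistaken, since in such a chain the negatively charged oxygen is usually the nucleophilic end. Taking C8 as the nucleophile, it reasoned that bromine would withdraw electrons from C5 and make C5 the natural partner for C8. The methyl-bearing C3 should then suit O6. The forecaster argued that bromine and the ring oxygen on one carbon would be less stabilizing. The forecaster expected that the bromo-bearing carbon at carbon path would have the lower barrier. It thought that the two effects would point the same way and that neither would be large.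

Unless something else is named, an energy here is an electronic energy at ωB97M-V/def2-TZVP on geometries from B3LYP-D3(BJ)/def2-SVP in the gas phase, and a barrier is counted from the separated molecules. The blind forecast that the bromo-bearing carbon at carbon path would have the lower barrier holds: the barrier in electronic energy above the separated molecules at ωB97M-V/def2-TZVP//B3LYP-D3(BJ)/def2-SVP in the gas phase on the bromo-bearing carbon at carbon path, 17.9 kcal/mol, is lower than that on the bromo-bearing carbon at oxygen path, 20.8 kcal/mol. On the size of the difference, the blind forecast of 2.0 kcal/mol for the gap by which the bromo-bearing carbon at carbon path would lie below the other, both barriers taken in electronic energy above the separated molecules at ωB97M-V/def2-TZVP//B3LYP-D3(BJ)/def2-SVP in the gas phase, came out 0.9 kcal/mol too small, which counts as a hit.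

Now let us walk each path to its transition state, where the reacting atoms form a ring of five atoms in both cases. By bond order is meant the Wiberg bond order in the IAO basis, by charge the IAO charge, at B3LYP-D3(BJ)/def2-SVP. One saddle point has C8-C5 at 2.27 Å and O6-C3 at 2.19 Å at the transition state of the bromo-bearing carbon at carbon path, and the other has C8-C3 at 2.30 Å and O6-C5 at 2.13 Å at the transition state of the bromo-bearing carbon at oxygen path. C8-C3 and O6-C5 are about equally far along at the transition state of the bromo-bearing carbon at oxygen path. As for the place of the saddle point along the reaction, the transition state is early in both paths.

Setting the two barriers next to each other, the barrier in electronic energy above the separated molecules at ωB97M-V/def2-TZVP//B3LYP-D3(BJ)/def2-SVP in the gas phase of the bromo-bearing carbon at carbon path lies 2.9 kcal/mol below that of the bromo-bearing carbon at oxygen path. The bromo-bearing carbon at carbon path is favoured over the bromo-bearing carbon at oxygen path, of the paths computed.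

What do the two saddle points look like in their charges? Start with the atom that carries the aryl ring: the charge on C8 at the transition state of the bromo-bearing carbon at oxygen path, -0.28 e, and that at the transition state of the bromo-bearing carbon at carbon path, -0.27 e, are about the same. One saddle point then shows a charge of -0.71 e on O6 at the transition state of the bromo-bearing carbon at carbon path, a charge of -0.24 e on C5 and a charge of 0.06 e on C3. The other shows a charge of -0.69 e on O6 at the transition state of the bromo-bearing carbon at oxygen path, a charge of -0.08 e on C3 and a charge of -0.12 e on C5.

The two products are `COc1cccc([C@@H]2SOC(C)=C2Br)c1` and `COc1cccc([C@H]2SOC(Br)=C2C)c1`, and for them the reaction energy in electronic energy between the separate, relaxed molecules of the two sides at ωB97M-V/def2-TZVP//B3LYP-D3(BJ)/def2-SVP in the gas phase on the bromo-bearing carbon at oxygen path, -55.4 kcal/mol, is higher than that on the bromo-bearing carbon at carbon path, -58.1 kcal/mol. Last comes the pair of barriers from the method behind the geometries: the barrier in electronic energy above the separated molecules at B3LYP-D3(BJ)/def2-SVP in the gas phase on the bromo-bearing carbon at carbon path, 8.4 kcal/mol, is lower than that on the bromo-bearing carbon at oxygen path, 11.4 kcal/mol.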